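Which carbon of the triple bond in `C[C:2]#[CH:4]` ends up bonded to the sulfur of `CCC[S:1][OH:3]`? The alkyne has two unlike ends: C2 carries the methyl group, and C4 carries a hydrogen. In the partner, S1 bears the propyl chain and O3, and H3 sits on O3. S1 can bond to either end of the triple bond, and H3 then goes to the other end. One path is drawn as `C[C:2]#[CH:4].CCC[S:1][OH:3]>>CCC[S@:1]([C:2](C)=[CH2:4])=[O:3]`: C2-S1 forms, C4-H3 forms and O3-H3 breaks. Its product is `[CH2:4]=[C:2](C)[S@:1](=[O:3])CCC`, with the methyl group and S1 on the same carbon and a methylene end at C4. The other path is drawn as `C[C:2]#[CH:4].CCC[S:1][OH:3]>>CCC[S@@:1](/[CH:4]=[CH:2]/C)=[O:3]`: C4-S1 forms, C2-H3 forms and O3-H3 breaks. Its product is `C/[CH:2]=[CH:4]/[S@@:1](=[O:3])CCC`, in which C2 holds the methyl group and the former H3, while C4 holds S1. On both paths two bonds form and one breaks, the S1-O3 single bond becomes a double bond, and the triple bond between C2 and C4 ends as a double bond. Three questions open up at this fork. How far have the changing bonds come at each transition state? How high is each barrier? Do the two products and the two transition states differ?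

By bond order is meant the Wiberg bond order in the IAO basis, at B3LYP-D3(BJ)/def2-SVP. Take the path that joins S1 to C2. Its optimised transition state has 1.44 Å for C4-H3 and 2.39 Å for C2-S1 and 1.17 Å for O3-H3 at the transition state of the sulfur at more substituted carbon path. Along the transfer of H3, at the transition state of the sulfur at more substituted carbon path, O3-H3 and C4-H3 are about equally far along. Now take the path that joins S1 to C4. The saddle point here shows 1.46 Å for C2-H3 and 2.34 Å for C4-S1 and 1.16 Å for O3-H3 at the transition state of the sulfur at less substituted carbon path. Again for H3, O3-H3 and C2-H3 are about equally far along at the transition state of the sulfur at less substituted carbon path. As for the place of each saddle point between its two ends, the transition state is central in both paths.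

Barriers come next, and both paths start from the same pair of molecules. Energies are given in electronic energy at ωB97M-V/def2-TZVP//B3LYP-D3(BJ)/def2-SVP in the gas phase and a barrier is counted from the separated molecules, unless something else is named. Set side by side, from the sulfur at more substituted carbon path to the sulfur at less substituted carbon path the barrier in electronic energy above the separated molecules at ωB97M-V/def2-TZVP//B3LYP-D3(BJ)/def2-SVP in the gas phase goes up by 3.2 kcal/mol, from 14.0 kcal/mol to 17.2 kcal/mol. The sulfur at more substituted carbon path is favoured over the sulfur at less substituted carbon path, of the paths computed.

The products are the next question. The reaction energy in electronic energy between the separate, relaxed molecules of the two sides at ωB97M-V/def2-TZVP//B3LYP-D3(BJ)/def2-SVP in the gas phase on the sulfur at more substituted carbon path, -29.9 kcal/mol, and that on the sulfur at less substituted carbon path, -29.7 kcal/mol, are about the same.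

The transition states remain. The two paths are about the same in the O3-H3 distance, the mean share of their change in bond order that the three forming and breaking bonds have made and the synchronicity, all at the transition state. The attention then turns to the two new bonds to carbon. For the forming carbon-sulfur bond, the two structures have C2-S1 at 2.39 Å at the transition state of the sulfur at more substituted carbon path and C4-S1 at 2.34 Å at the transition state of the sulfur at less substituted carbon path. For the forming carbon-hydrogen bond, they have C4-H3 at 1.44 Å at the transition state of the sulfur at more substituted carbon path and C2-H3 at 1.46 Å at the transition state of the sulfur at less substituted carbon path. A second pair of computed barriers stands beside the gap given earlier: the barrier in electronic energy above the separated molecules at B3LYP-D3(BJ)/def2-SVP in the gas phase on the sulfur at less substituted carbon path, 11.8 kcal/mol, is higher than that on the sulfur at more substituted carbon path, 8.4 kcal/mol.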